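`O[CH:3]=[N+:4]=[N-:1].[CH:7]#[CH:6]`

I start with the ring: at the saddle point the reacting atoms N1, N4, C3, C7 and C6 form a ring of five atoms. Let me place them. One molecule is `O[CH:3]=[N+:4]=[N-:1]`. In it C3 carries the hydroxyl group and is joined to N4, and N4 is joined to the terminal N1. The other molecule is `[CH:7]#[CH:6]`, with C7 and C6 joined by a triple bond. The product is `O[CH:3]1[CH:7]=[CH:6][N:1]=[N:4]1`.

Now the bonds. C6-N1 forms. C3-C7 forms. Those are the two new bonds, and they close the ring. C6-C7 is drawn triple at the start and double in the product. C3-N4 drops to a single bond. That settles the step as drawn.

The saddle point and the minima on both sides were optimised at B3LYP-D3(BJ)/def2-SVP. Every other level is a single point on those geometries.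

What is open? How high is the barrier at the geometry's own level? What do the other two levels give for it? What does the dispersion term do to it?

I need a convention before any energy: barriers are counted from the separated molecules; unless something else is named they are given in electronic energy, in the gas phase, at B3LYP-D3(BJ)/def2-SVP.

Now the heights, one level after another: on the geometries optimised at B3LYP-D3(BJ)/def2-SVP, the saddle point's and those of the minima on both sides, the barrier in electronic energy above the separated molecules in the gas phase comes to 4.6 kcal/mol at B3LYP-D3(BJ)/def2-SVP, 8.7 kcal/mol at B3LYP/def2-SVP and 9.2 kcal/mol at M06-2X/def2-TZVP.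

Next I take the dispersion term by itself: at B3LYP-D3(BJ)/def2-SVP, in electronic energy, the D3(BJ) dispersion term lowers the barrier, counted from the separated molecules, by 4.1 kcal/mol.

That leaves the shift against the geometry's own level: in electronic energy in the gas phase, the change from B3LYP-D3(BJ)/def2-SVP to M06-2X/def2-TZVP//B3LYP-D3(BJ)/def2-SVP raises the barrier, counted from the separated molecules, by 4.6 kcal/mol.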